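Start at the reactant end of the path, with the two molecules as drawn: `C/[N:1]=[N+:6](\C)[N-:7]C(=O)C(F)(F)F.Cl[C:4]#[CH:5]>>C[N:1]1[N:6](C)[N:7](C(=O)C(F)(F)F)[C:4](Cl)=[CH:5]1`. The partner on the left is a chain of three nitrogens. N1 carries a methyl group and is double-bonded to N6. N6 carries the second methyl group and the formal positive charge. N7 carries the formal negative charge and a trifluoroacetyl group. The other partner is a small alkyne: C4 bears the chlorine, C5 bears the hydrogen, and a triple bond joins them.

The step drawn here, read from left to right, is a 1,3-dipolar cycloaddition of an azimine to an alkyne.

Read across the arrow and the drawing tells you what has to happen. Two bonds form, N1-C5 and N7-C4. The product is a five-membered ring holding three nitrogens and two carbons. In that ring N1-N6 drops to a single bond. C4-C5 is a triple bond on the left of the arrow and a double bond on the right. N6-N7 is drawn as a single bond on both sides. The chlorine stays on C4, the hydrogen stays on C5, and the trifluoroacetyl group stays on N7. Each methyl group keeps its nitrogen. The formal charges of the left-hand partner are gone from the drawing of the ring.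

To put numbers on the path, two conventions come in. Unless something else is named, an energy here is an electronic energy at B3LYP-D3(BJ)/def2-SVP in the gas phase, and a barrier is counted from the complex of the two partners. The bond orders are of Wiberg's kind, in the IAO basis.

Look at the atoms that must end up bonded, N1 with C5 and N7 with C4. At 26% of the stretch of the path in which the bonds change the electronic energy at B3LYP-D3(BJ)/def2-SVP in the gas phase is 11.7 kcal/mol above the complex of the two partners, with N1-C5 at 2.23 Å (bond order 0.22), N7-C4 at 2.40 Å (0.15).

Where does the transition state lie? The transition state comes at 37% of the stretch of the path in which the bonds change. And by bond order, how far has the change gone there? The two forming bonds have made 28% of their change in bond order at the transition state, on average: by that measure (under 40% early, over 60% late) it is early; where it lies on the way, in per cent of the stretch, is another measure. How high is the top? The calculation comes out with a 12.9 kcal/mol barrier in electronic energy above the complex of the two partners at B3LYP-D3(BJ)/def2-SVP in the gas phase. Beside it stands a 16.9 kcal/mol barrier in electronic energy above the complex of the two partners at ωB97M-V/def2-TZVP//B3LYP-D3(BJ)/def2-SVP in the gas phase. The path has a single stage.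

Over the top, the atoms to look at are again N1 with C5 and N7 with C4. At 73% of the stretch of the path in which the bonds change the electronic energy at B3LYP-D3(BJ)/def2-SVP in the gas phase is 9.0 kcal/mol below the complex of the two partners, with N1-C5 at 1.68 Å (bond order 0.87), N7-C4 at 1.86 Å (0.67). At 73% of that stretch the path is not yet at its end: the energy there lies 45.9 kcal/mol above the minimum at the product end of the path. For the step as drawn, the calculation gives a -54.9 kcal/mol reaction energy in electronic energy between the minima at the two ends of the path at B3LYP-D3(BJ)/def2-SVP in the gas phase.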